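Which number is the barrier of the step below, and from where is it counted?

In `FC(F)(F)/[CH:9]=[CH:1]/[CH:7]=[CH2:2]` the trifluoromethyl group sits on C9 and C2 is a methylene end. In `c1cc(C[CH:4]=[O:8])ccn1` the carbonyl carbon C4 carries a hydrogen and a methylene group joined to a pyridine ring, and O8 is bonded to C4 alone. The reaction as drawn is `FC(F)(F)/[CH:9]=[CH:1]/[CH:7]=[CH2:2].c1cc(C[CH:4]=[O:8])ccn1>>FC(F)(F)[C@@H:9]1[CH:1]=[CH:7][CH2:2][C@H:4](Cc2ccncc2)[O:8]1`. Two bonds form, C2-C4 and C9-O8, and they close a ring of six atoms. C1-C7 rises to a double bond; C2-C7, C1-C9 and C4-O8 each drops to a single bond. As drawn, from left to right, this step is a hetero-Diels-Alder reaction of a diene with a heterodienophile. The calculated transition state is endo, its reacting atoms forming a ring of six.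

How high is this saddle point? In which kind of energy, and from which zero?

Unless something else is named, an energy here is an electronic energy at ωB97M-V/def2-TZVP on geometries from B3LYP-D3(BJ)/def2-SVP in the gas phase and a barrier is counted from the separated molecules. The ladder starts from the electronic energy, where the step has a barrier of 24.8 kcal/mol at ωB97M-V/def2-TZVP//B3LYP-D3(BJ)/def2-SVP in the gas phase, in electronic energy, above the separated molecules. The next rung brings a barrier of 27.2 kcal/mol at ωB97M-V/def2-TZVP//B3LYP-D3(BJ)/def2-SVP in the gas phase, in electronic energy with zero-point energy, above the separated molecules. The rung above it brings a barrier of 26.1 kcal/mol at ωB97M-V/def2-TZVP//B3LYP-D3(BJ)/def2-SVP in the gas phase, in enthalpy, above the separated molecules.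

The top rung is the activation quantity that enters the rate constant of a step: the difference between the transition state and the starting point at a chosen temperature and standard state. On that scale the step has a barrier of 41.7 kcal/mol at ωB97M-V/def2-TZVP//B3LYP-D3(BJ)/def2-SVP in the gas phase, in free energy (harmonic, 1 atm), above the separated molecules. The treatment of the low modes is the next choice, and it brings a barrier of 42.4 kcal/mol at ωB97M-V/def2-TZVP//B3LYP-D3(BJ)/def2-SVP in the gas phase, in free energy (low modes after Grimme, 1 atm), above the separated molecules. The standard state is the last choice, and with it the step has a barrier of 39.8 kcal/mol at ωB97M-V/def2-TZVP//B3LYP-D3(BJ)/def2-SVP in the gas phase, in free energy (harmonic, 1 M), above the separated molecules. The two choices made at once give a barrier of 40.5 kcal/mol at ωB97M-V/def2-TZVP//B3LYP-D3(BJ)/def2-SVP in the gas phase, in free energy (low modes after Grimme, 1 M), above the separated molecules.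

From where is the count made? Every barrier so far starts from the separated molecules. The two partners also form a complex, a minimum at the reactant end of the path, and that minimum is a starting point of its own. The step then has a barrier of 31.1 kcal/mol at ωB97M-V/def2-TZVP//B3LYP-D3(BJ)/def2-SVP in the gas phase, in electronic energy, above the complex of the two partners. Its counterpart on the free-energy scale is a barrier of 35.2 kcal/mol at ωB97M-V/def2-TZVP//B3LYP-D3(BJ)/def2-SVP in the gas phase, in free energy (harmonic, 1 M), above the complex of the two partners. Counted from the complex of the two partners the barrier in electronic energy at B3LYP-D3(BJ)/def2-SVP in the gas phase is 9.1 kcal/mol higher than counted from the separated molecules. One caution: in a basis of this size each partner borrows the other's basis functions once the two are close, which lowers the complex and the transition state by a few kcal/mol against the separated molecules (basis-set superposition).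

The step closes on a reaction energy of -18.5 kcal/mol at ωB97M-V/def2-TZVP//B3LYP-D3(BJ)/def2-SVP in the gas phase, in electronic energy, between the minima at the two ends of the path. The calculation also has a reaction energy of -15.6 kcal/mol at B3LYP-D3(BJ)/def2-SVP in the gas phase, in electronic energy, between the minima at the two ends of the path.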